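`C/[CH:5]=[CH:6]/[CH2:1][O:2]/[CH:9]=[CH:8]/N1CCCC1`

Two bonds carry this rearrangement: C8-C5 forms and O2-C1 breaks. The starting material is `C/[CH:5]=[CH:6]/[CH2:1][O:2]/[CH:9]=[CH:8]/N1CCCC1`, an allyl vinyl ether in which the allyl part bears a methyl group on C5 and the vinyl part bears a pyrrolidine nitrogen on C8. The product is `C[C@H:5]([CH:6]=[CH2:1])[C@H:8](N1CCCC1)[CH:9]=[O:2]`, an aldehyde with two new stereocentres, at C5 and C8, side by side.

Reading round the drawn structures, the chain of reacting atoms is C1, O2, C9, C8 on one side and C5, C6 on the other, with C6 joined to C1. Once C8 is joined to C5, that chain is closed, so the reacting atoms form a ring of six atoms at the transition state, and the calculation finds it in a chair shape. The other four bonds of that ring shift their order. C9-O2 rises to a double bond and becomes the aldehyde carbonyl. C1-C6 rises to a double bond and becomes the terminal vinyl group. C8-C9 drops to a single bond. C6-C5 drops to a single bond.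

That much is bookkeeping. What the drawings leave open is the timing and the cost. Do the carbon-oxygen bond and the carbon-carbon bond change hand in hand, or one after the other? Where along the way does the transition state lie? How high is it?

Two conventions are needed for what comes next. For the energies, unless something else is named, an energy here is an electronic energy at B3LYP-D3(BJ)/def2-SVP in the gas phase, and a barrier is counted from the minimum at the reactant end of the path. For the bonds, the bond orders are of Wiberg's kind, in the IAO basis and the charges are IAO charges.

Now walk the path from the ether end. The place to stop is the top of the energy profile, and the things to look at there are the gap between C8 and C5 and the stretch in O2-C1. In the computed path, at 37% of the stretch of the path in which the bonds change the electronic energy at B3LYP-D3(BJ)/def2-SVP in the gas phase is 19.5 kcal/mol above the minimum at the reactant end of the path, with C8-C5 at 2.54 Å (bond order 0.22), O2-C1 at 2.10 Å (0.32).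

The timing question has a direct reply from the whole path: along the path O2-C1 changes before C8-C5.

Then there is the height of the hill, which matters to anyone planning to use this step. The geometry's own method yields a barrier of 19.5 kcal/mol in electronic energy above the minimum at the reactant end of the path at B3LYP-D3(BJ)/def2-SVP in the gas phase. A second energy evaluation on the same structures returns a barrier of 28.0 kcal/mol in electronic energy above the minimum at the reactant end of the path at ωB97M-V/def2-TZVP//B3LYP-D3(BJ)/def2-SVP in the gas phase.

Past the top, the thing to watch is C8, the carbon that carries the pyrrolidine, and its distance to C5, the carbon that carries the methyl group. These two atoms become the neighbouring stereocentres of the aldehyde. On the other side of the ring, O2 and C1 are now parting company, O2 as the carbonyl oxygen and C1 as the methylene end of the vinyl group. The last stop is close to the product end of the stretch, where at 97% of the stretch of the path in which the bonds change the electronic energy at B3LYP-D3(BJ)/def2-SVP in the gas phase is 0.2 kcal/mol above the minimum at the reactant end of the path, with C8-C5 at 1.65 Å (bond order 0.87), O2-C1 at 2.69 Å (0.02).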